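Take nothing on trust, and start from what is drawn: `C[C@@H:5]1[O:2][C:4](=O)[CH2:3][CH:1]=[C:7]1Oc1ccccc1>>C/[CH:5]=[C:7](/Oc1ccccc1)[CH:1]=[CH2:3].O=[C:4]=[O:2]`. C5 carries a methyl group and is joined to the ring oxygen O2 and to C7. C7 carries the phenoxy group and is double-bonded to C1. C3 is a methylene group joined to C1 and to the carbonyl carbon C4. The ring as drawn has six atoms. Two bonds break: C3-C4 and C5-O2. As drawn, C3-C1 and C7-C5 rise to double bonds, C1-C7 drops to a single bond, and O2-C4 rises to a double bond in carbon dioxide.

As drawn, from left to right, this step is a retro-hetero-Diels-Alder loss of carbon dioxide from a 3,6-dihydro-2-pyranone to a diene.

The forecaster expected the ring to split across both bonds through a single transition state with no intermediate. It reasoned that a stretching C5-O2 would put cationic character on C5, with support from the methyl group and from C7. The forecaster judged that breaking C3-C4 would be less assisted, since it would place carbanionic or radical character on an unsubstituted methylene. It expected C5-O2 to lead and C3-C4 to lag. The forecaster thought that the electronic energy of the products would lie near or above that of the reactant, and it concluded that the step would demand heating. It reasoned that both bonds would have to stretch before carbon dioxide could straighten, so the transition state should lie past the midpoint, toward the products.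

Now to the calculation. What follows is electronic energy at B3LYP-D3(BJ)/def2-SVP in the gas phase wherever nothing else is named, with each barrier counted from the minimum at the reactant end of the path. By bond order is meant the Wiberg bond order in the IAO basis, by charge the IAO charge.

What do C3-C4 and C5-O2 measure near the start of the stretch? At 4% of the stretch of the path in which the bonds change the electronic energy at B3LYP-D3(BJ)/def2-SVP in the gas phase is 16.1 kcal/mol above the minimum at the reactant end of the path, with C3-C4 at 1.53 Å (bond order 0.94), C5-O2 at 1.63 Å (0.81).

Do these two bonds change together or one after the other? The blind forecast that the path would run in one stage holds: along the path the bonds change in one stage.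

Which of the two moves sooner? The forecast that C5-O2 would change before C3-C4 along the path holds: along the path C3-C4 lags behind C5-O2. C5-O2 reaches half of its change at 41% of the stretch of the path in which the bonds change, while C3-C4 reaches half of its change at 64% of that stretch.

Where does the transition state stand? The transition state lies at 54% of that stretch. The blind forecast that the transition state would be late does not hold: judged by how far the bond changes have come, the transition state is central.

How high is that saddle point? The calculation arrives at a 43.2 kcal/mol barrier in electronic energy above the minimum at the reactant end of the path at B3LYP-D3(BJ)/def2-SVP in the gas phase. Beside it stands a 50.7 kcal/mol barrier in electronic energy above the minimum at the reactant end of the path at ωB97M-V/def2-TZVP//B3LYP-D3(BJ)/def2-SVP in the gas phase. The blind forecast of 37.0 kcal/mol for the barrier in electronic energy above the minimum at the reactant end of the path at B3LYP-D3(BJ)/def2-SVP in the gas phase lies 6.2 kcal/mol under the calculated value.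

What remains of C3-C4 and C5-O2 near the close of the stretch? At 99% of the stretch of the path in which the bonds change the electronic energy at B3LYP-D3(BJ)/def2-SVP in the gas phase is 20.4 kcal/mol above the minimum at the reactant end of the path, with C3-C4 at 2.32 Å (bond order 0.09), C5-O2 at 2.56 Å (0.01). At 99% of that stretch the path is not yet at its end: the energy there lies 19.0 kcal/mol above the minimum at the product end of the path. The calculation finds a 1.4 kcal/mol reaction energy in electronic energy between the minima at the two ends of the path at B3LYP-D3(BJ)/def2-SVP in the gas phase.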